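`C=[C:7](N)/[C:4](=[CH:5]/C(N)=O)[NH2:9]`

What has to happen to the skeleton? C7-C5 forms and C4-C7 breaks, and that is the whole of the making and breaking. The reactant is `C=[C:7](N)/[C:4](=[CH:5]/C(N)=O)[NH2:9]`. In it C7, the carbon that bears an amino group and a terminal methylene, is bonded to C4. C4 carries the amino nitrogen N9 and is drawn with a double bond to C5, the carbon next to the amide group. The product is `C=[C:7](N)[CH:5](C(N)=O)[C-:4]=[NH2+:9]`. There C7 stands on C5, and C4 is left as a terminal carbon with a formal negative charge, next to N9 with a formal positive charge. As drawn, C4-C5 drops to a single bond and C4-N9 rises to a double bond. So the aminovinyl group moves from one carbon to its neighbour. At the saddle point three of the labelled atoms form a ring, and C4-N9 is a changing bond that lies outside it.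

Before any energy is quoted, a sceptic asks what exactly the energy refers to. Here the level is B3LYP-D3(BJ)/def2-SVP in the gas phase and the energies are given in electronic energy, unless something else is named; a barrier is counted from the minimum at the reactant end of the path.

How high is the climb for this migration, and what does each level of theory say of the same saddle point? In the calculation, the barrier in electronic energy above the minimum at the reactant end of the path in the gas phase, always with the saddle point and the minima on both sides as optimised at B3LYP-D3(BJ)/def2-SVP, comes to 83.0 kcal/mol at B3LYP-D3(BJ)/def2-SVP, 83.4 kcal/mol at B3LYP/def2-SVP and 81.6 kcal/mol at ωB97M-V/def2-TZVP.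

Where does the path end in energy? The geometry's own level yields a reaction energy in electronic energy between the minima at the two ends of the path at B3LYP-D3(BJ)/def2-SVP in the gas phase that comes to 46.0 kcal/mol. Leaving the dispersion term out leads to a reaction energy in electronic energy between the minima at the two ends of the path at B3LYP/def2-SVP//B3LYP-D3(BJ)/def2-SVP in the gas phase that comes to 47.1 kcal/mol. The third level returns a reaction energy in electronic energy between the minima at the two ends of the path at ωB97M-V/def2-TZVP//B3LYP-D3(BJ)/def2-SVP in the gas phase that comes to 41.9 kcal/mol.

What does the dispersion term alone do to the barrier? The answer is that at B3LYP-D3(BJ)/def2-SVP, in electronic energy, the D3(BJ) dispersion term moves the barrier, counted from the minimum at the reactant end of the path, by 0.4 kcal/mol, which counts as about the same.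

And what does the change of both functional and basis set do? Computed on the same structures, going from B3LYP-D3(BJ)/def2-SVP to ωB97M-V/def2-TZVP//B3LYP-D3(BJ)/def2-SVP, in electronic energy in the gas phase, lowers the barrier, counted from the minimum at the reactant end of the path, by 1.4 kcal/mol.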